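In `N[CH:9]([N:1]=[CH2:5])[OH:7]` the carbon C9 carries four different neighbours: an amino group, a hydrogen, the hydroxyl oxygen O7 and the nitrogen N1. N1 in turn is doubly bonded to the terminal methylene carbon C5, and H5 is one of the two hydrogens on C5. The hydroxyl group and the methylene end are thus held apart by the short chain C9, N1, C5.

What has to happen for water to leave? The products are `N[CH:9]=[N+:1]=[CH-:5]` and `[OH2:7]`. O7 keeps its own hydrogen and takes up H5, so O7-H5 forms. C5-H5 breaks, and C9-O7 breaks. C9-N1, drawn single in the reactant, rises to a double bond in the product. What remains is a chain in which N1 bears a formal positive charge and C5, now with one hydrogen, a formal negative charge. All of this is written as one step.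

How high is the saddle point of such a step, and from where is it counted? A convention is needed for that: barriers are counted from the minimum at the reactant end of the path; unless something else is named they are given in electronic energy, in the gas phase, at B3LYP-D3(BJ)/def2-SVP. The saddle point and the minima on both sides of it were optimised at that level, and every other level named below is a single point on those structures.

What does the geometry's own level say about the climb and about the product side? For the climb the calculation finds a barrier of 49.2 kcal/mol in electronic energy above the minimum at the reactant end of the path at B3LYP-D3(BJ)/def2-SVP in the gas phase. The water and the charged chain at the far end of the path correspond to a 32.0 kcal/mol reaction energy in electronic energy between the minima at the two ends of the path at B3LYP-D3(BJ)/def2-SVP in the gas phase.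

What does the same method give when the dispersion term is left out? The saddle point then has a barrier of 49.5 kcal/mol in electronic energy above the minimum at the reactant end of the path at B3LYP/def2-SVP//B3LYP-D3(BJ)/def2-SVP in the gas phase, and the product side comes with a 31.7 kcal/mol reaction energy in electronic energy between the minima at the two ends of the path at B3LYP/def2-SVP//B3LYP-D3(BJ)/def2-SVP in the gas phase. As for the term itself, at B3LYP-D3(BJ)/def2-SVP, in electronic energy, the D3(BJ) dispersion term moves the barrier, counted from the minimum at the reactant end of the path, by 0.3 kcal/mol, which counts as about the same.

What remains is the third level, which differs from the geometry's own in both method and basis set. Here the computed values are a barrier of 53.0 kcal/mol in electronic energy above the minimum at the reactant end of the path at ωB97M-V/def2-TZVP//B3LYP-D3(BJ)/def2-SVP in the gas phase and a 37.1 kcal/mol reaction energy in electronic energy between the minima at the two ends of the path at ωB97M-V/def2-TZVP//B3LYP-D3(BJ)/def2-SVP in the gas phase. How does this barrier stand against the one at the geometry's own level? Going from B3LYP-D3(BJ)/def2-SVP to ωB97M-V/def2-TZVP//B3LYP-D3(BJ)/def2-SVP, in electronic energy in the gas phase, raises the barrier, counted from the minimum at the reactant end of the path, by 3.8 kcal/mol.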